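Take nothing for granted; begin with the drawing: `C=C/C=C/[c:3]1o[cH:8][cH:7][cH:4]1.C/[CH:9]=[CH:1]\C=O>>C=C/C=C/[C@:3]12O[C@H:8]([CH:7]=[CH:4]1)[C@@H:1](C=O)[C@H:9]2C`. Partner A is `C=C/C=C/[c:3]1[cH:4][cH:7][cH:8]o1`, which bears C3, C4, C7 and C8, and partner B is `C/[CH:9]=[CH:1]\C=O`, which bears C1 and C9. Both C3 and C8 sit next to the ring oxygen of partner A. C3 bears a four-carbon chain with two double bonds, and C8 bears a hydrogen. On partner B, C9 bears a methyl group and C1 bears a formyl group. Two bonds form, C3-C9 and C8-C1. C9-C1 drops to a single bond, as do C3-C4 and C7-C8, and C4-C7 rises to a double bond.

The step drawn here, read from left to right, is a Diels-Alder reaction.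

The saddle point examined is exo, with the formyl group s-cis to the reacting C9-C1 double bond. What has to be known about it? Is there an intermediate on the way, or does the path run in a single stage? The path has a single stage.

How far have the bonds come? By bond order is meant the Wiberg bond order in the IAO basis, by charge the IAO charge, at B3LYP-D3(BJ)/def2-SVP. The optimised structure has lengths of 2.00 Å for C3-C9 and 2.13 Å for C8-C1 at the transition state. And the bond orders? The structure carries C3-C9 with a bond order of 0.52 and C8-C1 with a bond order of 0.42. Across both bonds it has a synchronicity of 0.88 at the transition state.

Where on the path does this structure stand? The two forming bonds have made 51% of their change in bond order on average at the transition state, and this is a central transition state.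

Does charge pass between the partners, and in which direction? Partner A has given up 0.14 e of charge at the transition state, and partner B has taken up 0.14 e of charge at the transition state.

Before any height, a convention: what follows is electronic energy at ωB97M-V/def2-TZVP on geometries from B3LYP-D3(BJ)/def2-SVP in the gas phase, with each barrier counted from the separated molecules, wherever nothing else is named. How high is the barrier, and does the answer hang on one functional? One set of structures, the saddle point and the minima on both sides as optimised at B3LYP-D3(BJ)/def2-SVP, gives a barrier in electronic energy above the separated molecules in the gas phase of 23.1 kcal/mol at B3LYP-D3(BJ)/def2-SVP, 22.0 kcal/mol at B3LYP-D3(BJ)/6-31G(d), 26.1 kcal/mol at B3LYP-D3(BJ)/def2-TZVP, 18.8 kcal/mol at PBE0-D3(BJ)/def2-SVP and 22.8 kcal/mol at ωB97M-V/def2-TZVP.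

Does a surrounding medium move it? The barrier, counted from the separated molecules, moves by 0.3 kcal/mol on the way from the gas phase into the SMD (solvation model based on density) continuum model of acetonitrile, at B3LYP-D3(BJ)/def2-SVP, in electronic energy: the two values count as about the same.

Where does the step end? The calculation closes with a -8.3 kcal/mol reaction energy between the separate, relaxed molecules of the two sides, in electronic energy at ωB97M-V/def2-TZVP//B3LYP-D3(BJ)/def2-SVP in the gas phase.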